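`O=[S@:1]1[O:6][CH2:7][CH:5]=[CH:9][C@@H:2]1Cc1ccccc1`

The ring comes first. I walk around it: S1, O6, C7, C5, C9, C2, and back to S1. Six atoms. S1 carries one further oxygen, double-bonded, outside the ring. C2 carries a benzyl group. C5 and C9 share the ring's double bond. Now the step as drawn: `O=[S@:1]1[O:6][CH2:7][CH:5]=[CH:9][C@@H:2]1Cc1ccccc1>>O=[S:1]=[O:6].c1ccc(C/[CH:2]=[CH:9]/[CH:5]=[CH2:7])cc1`. The step drawn here, read from left to right, is a retro-hetero-Diels-Alder loss of sulfur dioxide from a sultine to a diene.

I read the bonds off the two sides. C2-S1 breaks. C7-O6 breaks. Those are the two bonds that go, and the ring opens in two places. C9-C5 drops to a single bond. C2-C9 rises to a double bond. C5-C7 rises to a double bond. O6-S1 rises to a double bond. S1 leaves with both of its oxygens. The carbons C2, C9, C5 and C7 remain one chain, and the benzyl group stays on C2.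

Now the open questions. What does it cost to reach the saddle point? Which number do I call the barrier? From which zero do I count it? And how far does that number move when the structures stay put and the energy method changes?

I write the convention down now: energies are given in electronic energy at ωB97M-V/def2-TZVP//B3LYP-D3(BJ)/def2-SVP in the gas phase, unless something else is named, and a barrier is counted from the reactant at its lowest located minimum. The transition state is exo, with a ring of six reacting atoms. The saddle point carries a barrier of 27.9 kcal/mol in electronic energy above the reactant at its lowest located minimum at ωB97M-V/def2-TZVP//B3LYP-D3(BJ)/def2-SVP in the gas phase.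

From where is that counted? One molecule enters the step, so there is no complex of two partners to count from. The path has a starting point of its own, though. For that zero I have a barrier of 27.9 kcal/mol in electronic energy above the minimum at the reactant end of the path at ωB97M-V/def2-TZVP//B3LYP-D3(BJ)/def2-SVP in the gas phase.

Next question: what becomes of the number when I keep the structures and change the energy method? Five levels stand side by side. Keeping the structures of the saddle point and of the minima on both sides as B3LYP-D3(BJ)/def2-SVP gave them, the barrier in electronic energy above the reactant at its lowest located minimum in the gas phase is 21.3 kcal/mol at B3LYP-D3(BJ)/def2-SVP, 21.0 kcal/mol at B3LYP-D3(BJ)/6-31G(d), 31.6 kcal/mol at M06-2X/6-31G(d), 23.9 kcal/mol at PBE0-D3(BJ)/def2-TZVP and 27.9 kcal/mol at ωB97M-V/def2-TZVP.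

How does each one sit against the level that made the geometries? I go one at a time. Set against B3LYP-D3(BJ)/def2-SVP, B3LYP-D3(BJ)/6-31G(d)//B3LYP-D3(BJ)/def2-SVP moves the barrier, counted from the reactant at its lowest located minimum, by 0.3 kcal/mol, which counts as about the same, both in electronic energy in the gas phase. On to the next level. Set against B3LYP-D3(BJ)/def2-SVP, M06-2X/6-31G(d)//B3LYP-D3(BJ)/def2-SVP raises the barrier, counted from the reactant at its lowest located minimum, by 10.3 kcal/mol, both in electronic energy in the gas phase. One remains. Set against B3LYP-D3(BJ)/def2-SVP, PBE0-D3(BJ)/def2-TZVP//B3LYP-D3(BJ)/def2-SVP raises the barrier, counted from the reactant at its lowest located minimum, by 2.6 kcal/mol, both in electronic energy in the gas phase.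

Where does the step lead? The two products are `O=S=O` and `C=C/C=C/Cc1ccccc1`. The step has a reaction energy in electronic energy between the minima at the two ends of the path at B3LYP-D3(BJ)/def2-SVP in the gas phase that comes to 7.1 kcal/mol. The path ends with a reaction energy in electronic energy between the minima at the two ends of the path at ωB97M-V/def2-TZVP//B3LYP-D3(BJ)/def2-SVP in the gas phase that comes to 4.1 kcal/mol.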